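`C[N+:3](C)([C@@H:7](C1CCC1)[CH:4]=[CH2:8])[O-:2]>>C[N:3](C)[O:2][CH2:8]/[CH:4]=[CH:7]/C1CCC1`

`CC(C)[C@H:7]([CH:4]=[CH2:8])[N+:3](C)(C)[O-:2]>>CC(C)/[CH:7]=[CH:4]/[CH2:8][O:2][N:3](C)C`

The two reactions shown share their class: either one, taken from left to right as drawn, is a [2,3]-Meisenheimer rearrangement of an allylic amine oxide.

Both the cyclobutyl member and the isopropyl member engage the same labelled atoms: O2, N3, C7, C4 and C8. On the left-hand side of each stands one amine oxide, with a formal positive charge on N3 and a formal negative charge on O2. N3 carries O2, two methyl groups and C7. C7 carries a hydrogen, the group that varies and a vinyl unit, in which C4 is double-bonded to the terminal carbon C8. On the right-hand side of each stands one neutral molecule, with no formal charges. The C8-O2 bond forms, and the C7-N3 bond breaks. C8-C4 drops to a single bond, and C4-C7 rises to a double bond, drawn trans.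

The one group that is changed is the substituent on C7: a four-membered ring joined through one ring carbon in the cyclobutyl member, and a branched group joined through its middle carbon in the isopropyl member. On the left-hand side, this group stands directly on an atom whose bonds change, with N3 attached to that same atom. On the right-hand side, it remains on C7, with C4 and C8 lying between C7 and O2.

Two reaction energies within 1.0 kcal/mol of each other are too close to call; otherwise the more negative one is named as the lower; neither kind of energy has structures of its own: structures and harmonic frequencies are those of B3LYP-D3(BJ)/def2-SVP; for both members the reaction energy is taken between the reactant and the product, each at its lowest located minimum, right-hand side less left-hand side; the four reaction energies are computed at B3LYP-D3(BJ)/def2-SVP for the gas phase; in the free energies the temperature is 298.15 K and each molecule is an ideal gas at 1 atm.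

In electronic energy the reaction energy of the cyclobutyl member is -16.2 kcal/mol and that of the isopropyl member -17.4 kcal/mol; the difference comes to 1.2 kcal/mol, and the lower value belongs to the isopropyl member.

In free energy, -18.5 kcal/mol is computed as the reaction energy of the cyclobutyl member, -19.9 kcal/mol as that of the isopropyl member; the difference comes to 1.4 kcal/mol, and the lower value belongs to the isopropyl member.

On paper, the isopropyl member's reaction forwards and the cyclobutyl member's backwards add up to an exchange, whose energy is the isopropyl member's reaction energy less the cyclobutyl member's.

The step from electronic energy to free energy changes the reaction energy of the cyclobutyl member by -2.3 kcal/mol and that of the isopropyl member by -2.5 kcal/mol; with its sign, the difference is -1.2 kcal/mol before and -1.4 kcal/mol after the change, 0.2 kcal/mol apart.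

For 128 counted pairs from 81 reactions of the class, the median sizes are 1.8 kcal/mol for the shift of a reaction energy and 0.4 kcal/mol for the change of a difference; in eight pairs out of ten the change stays at 0.8 kcal/mol or less; a lower member can be named in electronic energy in 81 pairs: in free energy the same member is lower in 70, the other in none, and the call is too close in 11; the pairs counted for the class include this pair.

For one more pair from the class, take the difference in free energy to be its value in electronic energy: within 0.8 kcal/mol of that value eight times out of ten; in 70 of the 81 ranked pairs the lower member stays the same; one reaction energy alone shifts by 1.8 kcal/mol in the median, at least double the 0.4 kcal/mol of a difference; what is measured is the change of the kind of energy, not the error of the harmonic treatment.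

This pair: a change of 0.2 kcal/mol in the difference, within the 0.8 kcal/mol that covers eight pairs in ten; the isopropyl member stays the lower member, in electronic energy and in free energy.

How often such an estimate holds was counted on some computed cases of the class; for further cases it may hold less often.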